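`O=[C:9]1[CH2:2]/[C:8](=C\OC(F)(F)F)[O:4]1>>O=[C:9]=[O:4].FC(F)(F)OC=[C:8]=[CH2:2]`

`O=[C:9]1[CH2:2]/[C:8](=C\Cc2ccccc2)[O:4]1>>O=[C:9]=[O:4].C(Cc1ccccc1)=[C:8]=[CH2:2]`

The pair shown is made of two reactions of a single class: each time, from left to right as drawn, a loss of carbon dioxide from a 4-alkylidene beta-lactone to an allene.

The trifluoromethoxy member and the benzyl member start from the same core: a four-membered ring of three carbons and one oxygen, carrying a carbonyl group and an exocyclic carbon-carbon double bond. In both, the ring runs from the carbonyl carbon C9 to the methylene carbon C2, then to the alkene carbon C8, then to the ring oxygen O4, which closes back onto C9. The right-hand side of each reaction holds two separate molecules: carbon dioxide, built from C9, O4 and the carbonyl oxygen, and an allene with C8 at its centre and C2 as its methylene end. Two bonds break in both reactions, C2-C9 and O4-C8. C2-C8 rises to a double bond, and C9-O4 rises to a double bond. The one group changed is the substituent on the outer alkene carbon, the unlabelled carbon double-bonded to C8. The trifluoromethoxy member has a trifluoromethoxy group there, attached through its oxygen; the benzyl member has a benzyl group, attached through its methylene carbon. On the left-hand side, that group is one atom removed from C8. On the right-hand side, it stands on the substituted end of the allene, again one atom removed from C8.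

What is compared throughout is the electronic reaction energy at B3LYP-D3(BJ)/def2-SVP; two reaction energies within 1.0 kcal/mol of each other are too close to call; otherwise the more negative one is named as the lower; the structures of reactants and products were optimised once, in the gas phase, and both media use them; for both members the reaction energy is taken between the separate, relaxed molecules of the two sides, right-hand side less left-hand side.

In the gas phase the trifluoromethoxy member shows a reaction energy of 0.6 kcal/mol, the benzyl member one of 0.9 kcal/mol; the two differ by 0.3 kcal/mol: too close to call.

The trifluoromethoxy member has a reaction energy of 2.0 kcal/mol in a conductor-like polarizable continuum model of acetonitrile, the benzyl member one of 3.1 kcal/mol, so that the trifluoromethoxy member lies 1.1 kcal/mol lower.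

The difference, the benzyl member's reaction energy less the trifluoromethoxy member's, is what a formal exchange would cost or give: the benzyl member's reaction forwards together with the trifluoromethoxy member's backwards.

The trifluoromethoxy member's reaction energy shifts by +1.4 kcal/mol between the gas phase and the conductor-like model of acetonitrile; the benzyl member's shifts by +2.2 kcal/mol: the difference goes from +0.3 kcal/mol to +1.1 kcal/mol, a change of 0.8 kcal/mol.

From 42 reactions of this class 40 pairs were formed and counted: a reaction energy shifts by 1.4 kcal/mol in the median, a difference by 0.7 kcal/mol (sizes only); eight in ten differences change by 1.3 kcal/mol at most; of 20 pairs with a lower member in the gas phase, that member is still the lower in the conductor-like model of acetonitrile in 14, the other one in none, and the call is too close in 6; this pair is one of the pairs counted for the class.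

For one more pair from the class, the difference in the conductor-like model of acetonitrile can be put equal to the one in the gas phase, a rule that is off by 1.3 kcal/mol or less eight times out of ten; of the 20 ranked pairs the ranking survives in 14; single reaction energies are shifted at least twice as much, 1.4 kcal/mol against 0.7 kcal/mol in the median; the 1.3 kcal/mol reflects how the differences scatter, not how accurate the continuum model is.

This pair: a change of 0.8 kcal/mol in the difference, within the 1.3 kcal/mol that covers eight pairs in ten; in the gas phase no lower member can be named, while in the conductor-like model of acetonitrile the trifluoromethoxy member lies lower.

How often such an estimate holds was counted on some computed cases of the class; for further cases it may hold less often.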